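In `O=C[C:7]1=[C:2](C(F)(F)F)[C@@H:6]2CC[C@H:8]1[C:5]2=[O:4]>>O=C[C:7]1=[CH:8]CC[CH:6]=[C:2]1C(F)(F)F.[C-:5]#[O+:4]`, the ketone carbon C5 carries O4 and stands between two ring carbons, C6 and C8, each of which bears one hydrogen. C6 is joined to C2, which carries a trifluoromethyl group, and C8 is joined to C7, which carries a formyl group. C2 and C7 share a carbon-carbon double bond, and two methylene groups in a row form a further link between C6 and C8. Two bonds break in the reaction, C6-C5 and C8-C5, and C5 departs with O4 as carbon monoxide, in which C5-O4 rises to a triple bond. In the remaining carbon skeleton, C6-C2 rises to a double bond, C7-C8 rises to a double bond, and C2-C7 drops to a single bond. C6 and C8 are now double-bond carbons, each bearing one hydrogen. The organic product is a six-membered all-carbon ring whose two double bonds are separated by one single bond.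

Of this reaction's class 53 reactions are computed by us and summarised on a card (the numbers of one class's reactions, counted together); each is, as drawn, a cheletropic loss of carbon monoxide from a cyclic ketone to a diene; these reactions all start from a norborn-2-en-7-one with hydrogen or a methoxy, methoxycarbonyl, methyl, phenyl or trifluoromethyl group on a double-bond carbon of the ring; their size: 14 to 20 non-hydrogen atoms in all. From member to member of the card the group on the other double-bond carbon changes. Electronic energies throughout, at ωB97M-V/def2-TZVP//B3LYP-D3(BJ)/def2-SVP in the gas phase; barriers are measured from the minimum at the reactant end of the path. The barriers on the card centre on a median of 37.9 kcal/mol and, for eight of ten, stay between 36.0 kcal/mol and 39.9 kcal/mol. Tried on its own members, each left out in turn, the median of the others misses the calculated barrier by 1.2 kcal/mol on the mean; 81% of these estimates lie within two kcal/mol. The other members' median gives this reaction 37.9 kcal/mol. This reaction's own calculation finds a barrier of 35.1 kcal/mol. The range of eight in ten of the card's barriers has this one under its lower end. Estimate and calculation lie 2.8 kcal/mol apart, the estimate too high; on the mean the card errs by 1.2 kcal/mol, so this miss is the larger. The two breaking bonds go by length on the card: the shorter of each reaction with the shorter ones, the longer with the longer; at the saddle point, the shorter breaking bond (C8-C5 here): between 2.03 Å and 2.10 Å in eight of ten of the card's reactions, 2.07 Å by the card's estimate, 1.99 Å in the calculation; the longer breaking bond (C6-C5 here): between 2.11 Å and 2.23 Å in eight of ten of the card's reactions, 2.14 Å by the card's estimate, 2.25 Å in the calculation.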